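Student: What happens in this step, bond by bond, and how high is its barrier?

Tutor: Start from the drawing, `CN(N)/N=[CH:4]/[OH:6]>>CN(N)N=[C:4]=[O:6].[H][H]`. C4 is the carbon at the end of the chain: it carries H4 and the hydroxyl oxygen O6, which carries H6, and a double bond joins it to a nitrogen. That nitrogen is bonded to a second nitrogen, which bears a methyl group and an amino group. The reactant as drawn has no ring and no formal charge. This step is classed by the bonds that change in it: a hydrogen-hydrogen bond forms, a carbon-hydrogen bond breaks, a hydrogen-oxygen bond breaks and a carbon-oxygen single bond becomes a double bond; the other members are steps that start from one molecule, taken from two public data sets and computed anew, that share this pattern. The sorting looks at the changing bonds and at which of them share an atom, at nothing beyond in the molecule; the members hold up to 9 non-hydrogen atoms.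

One molecule goes in and two come out. The two hydrogens that leave stand on directly bonded atoms. C4-H4 breaks and O6-H6 breaks in the same step, H6-H4 forms, and C4-O6 rises to a double bond. At the saddle point, C4, O6, H6 and H4 form a ring of four atoms. One product is molecular hydrogen. In the other, C4 bears no hydrogen and holds two double bonds, one to the nitrogen and one to O6, and O6 is a terminal oxygen with no hydrogen on it.

Barriers from the minimum at the reactant end of the path, in electronic energy, in the gas phase, on geometries optimised at B3LYP-D3(BJ)/def2-SVP. 78.5 kcal/mol at B3LYP/def2-SVP, 78.2 kcal/mol at B3LYP-D3(BJ)/def2-SVP: this step's barrier moves by -0.3 kcal/mol between the two. Over 106 steps of the class, computed alike, that change has a median of -0.5 kcal/mol; its middle eight tenths run from -1.0 kcal/mol to -0.3 kcal/mol: this step lies at the upper edge of that span. The class's median move is small, -0.5 kcal/mol, so it is the allowance that counts; the barrier at B3LYP-D3(BJ)/def2-SVP of a next step computed alike is estimated by its barrier at B3LYP/def2-SVP with the class's median added, give or take 0.5 kcal/mol: the sum lay that near in eight of ten or more of the steps counted. This step itself: 78.5 kcal/mol at B3LYP/def2-SVP against 78.2 kcal/mol at B3LYP-D3(BJ)/def2-SVP, 0.3 kcal/mol apart; with the median added 78.0 kcal/mol, 0.2 kcal/mol apart: within the allowance. This step belongs to the 106 steps counted.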